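In the reactant, `C1(CCOCC1)n1c2c(ccnc2)c(-c2ccnc([c:6]2)N(C(N2CC(C)(C)C2)=O)C[CH:7]=[CH2:4])c1`, C6 is a carbon of the pyridine ring with an open valence. One ring neighbour of C6 carries the urea nitrogen, and the other carries the heteroaryl group. That urea nitrogen also bears the allyl group, whose inner alkene carbon is C7 and whose terminal carbon is C4. The product is `n1cc2c(c(-c3[c:6]4c(ncc3)N(C(=O)N3CC(C)(C)C3)C[C@H:7]4[CH2:4])cn2C2CCOCC2)cc1`, where C4 is a methylene end on C7 with an open valence. Between the two drawings, C7-C6 forms and C4-C7 becomes a single bond. The change drawn is an attack of an aryl radical on an allyl group that closes a five-membered ring.

The forecaster reasoned that an aryl radical with its unpaired electron in an orbital of high s character would be very reactive. It reasoned that the pyridine ring would make C6 somewhat more electrophilic and help slightly. The forecaster judged that the main cost would lie in bringing the allyl arm over the radical orbital. It expected the short tether to add a little through an imperfect attack angle. It expected the barrier to exceed that of a bare intermolecular addition. The forecaster thought the transition state would be early, so the forming C7-C6 bond should stay long, and the tether should pull it in slightly.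

The optimised transition state has a C7-C6 length of 2.31 Å at the transition state and C4-C7 measuring 1.35 Å at the saddle point. For comparison, the reactant has a C4-C7 distance of 1.32 Å at the reactant end of the path, and the product has C4-C7 at 1.49 Å in the path's last minimum. The product also has C7-C6 measuring 1.51 Å at the product end of the path. The blind guess of 2.27 Å for C7-C6 at the saddle came out 0.04 Å too short.

Now the energies. Here, counting starts at the reactant-side minimum, with gas-phase electronic energy. Both geometries and energies come from a neural network potential, OrbMol v2. The calculation yields a 4.0 kcal/mol barrier for this ring closure. The blind forecast of 6.0 kcal/mol for the barrier came out 2.0 kcal/mol too high. For the step as a whole, the calculation finds a reaction energy that comes to -35.4 kcal/mol between the minima at either end. A single starting conformer stands behind the barrier. The potential mimics ωB97M-V/def2-TZVPD.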